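`O=[S:7]1(=O)[CH2:2][C:4](Cl)=[CH:3][C@H:1]1c1ccccc1`

How far does a barrier differ from level to level when the saddle point is kept as it was optimised?

Let us take one case and begin with the ring. S7 carries two oxygens and sits between C1 and C2. C1 bears a phenyl group and C2 is a methylene. C4, next to C2, bears the chlorine and a double bond to C3. The ring as drawn has five members. Written out, the reaction is `O=[S:7]1(=O)[CH2:2][C:4](Cl)=[CH:3][C@H:1]1c1ccccc1>>O=[S:7]=O.Cl[C:4](=[CH2:2])/[CH:3]=[CH:1]/c1ccccc1`.

Reading across the arrow, C2-S7 and C1-S7 break, and the sulfur leaves with its two oxygens. C2-C4 rises to a double bond, C3-C1 rises to a double bond, and C4-C3 drops to a single bond. The step drawn here, read from left to right, is a cheletropic loss of sulfur dioxide from a 3-sulfolene to a diene.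

The saddle point and the minima on both sides were optimised at B3LYP-D3(BJ)/def2-SVP in the gas phase, and each other level here is a single point on those geometries. Two questions are open. How high does the saddle point lie above the reactant, and where do the separate molecules of the right-hand side lie?

Unless something else is named, an energy here is an electronic energy at B3LYP-D3(BJ)/def2-SVP in the gas phase, and a barrier is counted from the reactant at its lowest located minimum. The geometry's own level gives a barrier in electronic energy above the reactant at its lowest located minimum at B3LYP-D3(BJ)/def2-SVP in the gas phase that comes to 15.5 kcal/mol. For the two sides of the arrow, the calculation finds a reaction energy in electronic energy between the separate, relaxed molecules of the two sides at B3LYP-D3(BJ)/def2-SVP in the gas phase that comes to 2.7 kcal/mol.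

Now the other levels, one name after another, beginning with the name that shares its letters with the geometry's own. These single points yield a barrier in electronic energy above the reactant at its lowest located minimum at B3LYP/6-31G(d)//B3LYP-D3(BJ)/def2-SVP in the gas phase that comes to 15.9 kcal/mol. The two sides of the arrow stand at a reaction energy in electronic energy between the separate, relaxed molecules of the two sides at B3LYP/6-31G(d)//B3LYP-D3(BJ)/def2-SVP in the gas phase that comes to -2.8 kcal/mol. Set against B3LYP-D3(BJ)/def2-SVP, B3LYP/6-31G(d)//B3LYP-D3(BJ)/def2-SVP moves the barrier, counted from the reactant at its lowest located minimum, by 0.4 kcal/mol, which counts as about the same, both in electronic energy in the gas phase.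

Next in line stands a barrier in electronic energy above the reactant at its lowest located minimum at PBE0-D3(BJ)/def2-SVP//B3LYP-D3(BJ)/def2-SVP in the gas phase that comes to 22.4 kcal/mol. With it goes a reaction energy in electronic energy between the separate, relaxed molecules of the two sides at PBE0-D3(BJ)/def2-SVP//B3LYP-D3(BJ)/def2-SVP in the gas phase that comes to 13.7 kcal/mol. Set against B3LYP-D3(BJ)/def2-SVP, PBE0-D3(BJ)/def2-SVP//B3LYP-D3(BJ)/def2-SVP raises the barrier, counted from the reactant at its lowest located minimum, by 6.9 kcal/mol, both in electronic energy in the gas phase.

Then come the two remaining names, each with its own basis set. One of them offers a barrier in electronic energy above the reactant at its lowest located minimum at ωB97X-D/def2-SVP//B3LYP-D3(BJ)/def2-SVP in the gas phase that comes to 24.4 kcal/mol. Beside it stands a reaction energy in electronic energy between the separate, relaxed molecules of the two sides at ωB97X-D/def2-SVP//B3LYP-D3(BJ)/def2-SVP in the gas phase that comes to 7.3 kcal/mol. Set against B3LYP-D3(BJ)/def2-SVP, ωB97X-D/def2-SVP//B3LYP-D3(BJ)/def2-SVP raises the barrier, counted from the reactant at its lowest located minimum, by 8.9 kcal/mol, both in electronic energy in the gas phase.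

The other one offers a barrier in electronic energy above the reactant at its lowest located minimum at ωB97M-V/def2-TZVP//B3LYP-D3(BJ)/def2-SVP in the gas phase that comes to 29.2 kcal/mol. For the two sides it has a reaction energy in electronic energy between the separate, relaxed molecules of the two sides at ωB97M-V/def2-TZVP//B3LYP-D3(BJ)/def2-SVP in the gas phase that comes to 12.7 kcal/mol. Set against B3LYP-D3(BJ)/def2-SVP, ωB97M-V/def2-TZVP//B3LYP-D3(BJ)/def2-SVP raises the barrier, counted from the reactant at its lowest located minimum, by 13.7 kcal/mol, both in electronic energy in the gas phase.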